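In `C[S@:1](=O)[O:9][CH2:3][C:5]#[C:4]C1CC1>>C[S@:1](=O)(=[O:9])[C:4](C1CC1)=[C:5]=[CH2:3]`, C4-S1 forms and C3-O9 breaks.

As drawn, from left to right, this step is a [2,3] rearrangement of a propargyl sulfinate to an allenyl sulfone.

In the reactant `C[S@:1](=O)[O:9][CH2:3][C:5]#[C:4]C1CC1`, the sulfur atom S1 bears a methyl group and a doubly bonded oxygen, and a single bond joins it to O9. O9 is attached to the methylene carbon C3, and C3 is attached to C5. A triple bond joins C5 to C4, the alkyne carbon that carries the cyclopropyl ring. S1 and C4 are thus linked through the chain of O9, C3 and C5. At the saddle point the reacting atoms S1, O9, C3, C5 and C4 form a ring of five atoms. Beyond these two drawn changes, C5-C3 rises to a double bond, the triple bond C4-C5 becomes a double bond, and O9-S1 gains double-bond character. The product `[CH2:3]=[C:5]=[C:4](C1CC1)[S:1](C)(=O)=[O:9]` has a sulfone sulfur S1 bearing two doubly bonded oxygens, and an allene unit running from C4 through C5 to C3. C4 now bears the sulfur, and C3 is the methylene end of the allene.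

In this class one molecule passes through the saddle point; level, geometries and harmonic frequencies: B3LYP-D3(BJ)/def2-SVP; an ideal gas, 298.15 K, 1 atm; barriers count from the reactant at its lowest located minimum. Zero-point energy, thermal enthalpy and entropy all change on the way up; the first two changes, and minus the temperature times the third, make the electronic barrier a free energy of activation. This step's barrier is 34.3 kcal/mol in electronic energy and 34.5 kcal/mol in free energy: a correction of +0.2 kcal/mol. +1.6 kcal/mol is the median correction over 30 of the class's steps, and 0.0 kcal/mol to +2.3 kcal/mol holds four in five of them; the step told here lies inside that range. Adding 1.6 kcal/mol to the electronic barrier of each of these steps gave the one in free energy to within 1.6 kcal/mol in at least four cases in five: the margin to keep. Checked on this step itself: 35.9 kcal/mol from the rule, 34.5 kcal/mol from the calculation, a distance of 1.4 kcal/mol, inside the margin.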